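Bonds to sort out in `C[CH:8]=[C:6]=O.O[C:3](O)=[O:5]>>C[CH:8]1[C:6](=O)[O:5][C:3]1(O)O`: C8-C3 and C6-O5 to make, C8-C6 and C3-O5 to take from double to single. In this step, as in every member of its class, a carbon-carbon bond forms, a carbon-oxygen bond forms, a carbon-carbon double bond becomes a single bond and a carbon-oxygen double bond becomes a single bond; the members are steps that start from two molecules, all from a public data set and recomputed here. Of a structure only the changing bonds, and which of them have an atom in common, decide on membership; 10 non-hydrogen atoms is the largest member's size.

The left partner is methylketene. C8 carries a methyl group and one hydrogen and is double-bonded to C6, and C6 is the ketene's carbonyl carbon, double-bonded on its other side to an unlabelled oxygen. The right partner is carbonic acid: C3 carries two hydroxyl groups and is double-bonded to O5. C8-C3 forms, joining the methyl-bearing ketene carbon to the acid's carbon. C6-O5 forms, joining the ketene's carbonyl carbon to the acid's carbonyl oxygen. C8-C6 drops to a single bond, and C3-O5 drops to a single bond. At the saddle point the reacting atoms form a ring of four atoms. New in the product is a four-membered ring of C8, C6, O5 and C3. C8 now bears the methyl group, its hydrogen and two ring carbons; C6 bears a double-bonded oxygen outside the ring; C3 has four single bonds, two of them to the hydroxyl groups.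

Barriers from the separated molecules, in electronic energy, in the gas phase, on geometries optimised at B3LYP-D3(BJ)/def2-SVP. From B3LYP-D3(BJ)/def2-SVP to ωB97M-V/def2-TZVP this step's barrier goes from 29.7 kcal/mol to 33.4 kcal/mol: by +3.7 kcal/mol. Eight of ten of the 193 steps of its class computed alike show a move between -0.5 kcal/mol and +3.1 kcal/mol, with a median of +1.0 kcal/mol: this step lies over the upper end of that span. The class's median move, +1.0 kcal/mol, is smaller than the allowance, so it is the allowance that counts; the barrier at ωB97M-V/def2-TZVP of a next step computed alike is estimated by its barrier at B3LYP-D3(BJ)/def2-SVP with the class's median added, give or take 2.1 kcal/mol: eight of ten or more of the counted steps lay inside. If nothing is added, this step's barrier at B3LYP-D3(BJ)/def2-SVP is 3.7 kcal/mol off the one at ωB97M-V/def2-TZVP; the class's median added gives a sum of 30.7 kcal/mol, 2.7 kcal/mol away: outside the allowance. This step is itself among the 193 steps counted.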